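The four-membered ring of `CC[C@H:1]1[O:5][C:6](=O)[C:8]1(C)C` holds C1, O5, C6 and C8. C1 carries an ethyl group and one hydrogen, O5 is the ring oxygen, C6 is the carbonyl carbon, and C8 carries two methyl groups. C8-C1 and O5-C6 break, while C8-C6 and C1-O5 each rise to a double bond. The step drawn here, read from left to right, is a [2+2] cycloreversion of a beta-lactone to a ketene and a carbonyl compound.

The forecaster pictured C8-C1 stretching ahead of O5-C6. It expected positive character at C1 with help from the lone pair of O5. It expected negative character at C8 spread onto the carbonyl. The forecaster reasoned that two weakened sigma bonds with only partial pi compensation would set the cost of the saddle point. It thought that the methyl groups on C8 and the ethyl group on C1 would give some help. The forecaster thought that the opened ring and the new aldehyde carbonyl would give energy back. It reasoned that the weak ketene pi system and the two lost sigma bonds would outweigh that gain and leave the reaction uphill.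

What follows is electronic energy at ωB97M-V/def2-TZVP on geometries from B3LYP-D3(BJ)/def2-SVP in the gas phase wherever nothing else is named, with each barrier counted from the reactant at its lowest located minimum. The calculation finds a barrier of 61.3 kcal/mol in electronic energy above the reactant at its lowest located minimum at ωB97M-V/def2-TZVP//B3LYP-D3(BJ)/def2-SVP in the gas phase. The blind forecast of 46.0 kcal/mol for the barrier in electronic energy above the reactant at its lowest located minimum at ωB97M-V/def2-TZVP//B3LYP-D3(BJ)/def2-SVP in the gas phase lies 15.3 kcal/mol under the calculated value.

With zero-point energy included, the step shows a barrier of 58.0 kcal/mol in electronic energy with zero-point energy above the reactant at its lowest located minimum at ωB97M-V/def2-TZVP//B3LYP-D3(BJ)/def2-SVP in the gas phase. The enthalpy of activation is the heat content of the saddle point minus that of the reactant, each being its electronic energy plus zero-point and thermal energy. For this step it comes to a barrier of 58.4 kcal/mol in enthalpy above the reactant at its lowest located minimum at ωB97M-V/def2-TZVP//B3LYP-D3(BJ)/def2-SVP in the gas phase. With vibrations treated as harmonic, the free energy gives a barrier of 57.1 kcal/mol in free energy (harmonic, 1 atm) above the reactant at its lowest located minimum at ωB97M-V/def2-TZVP//B3LYP-D3(BJ)/def2-SVP in the gas phase. Going from electronic energy to free energy (harmonic, 1 atm) at B3LYP-D3(BJ)/def2-SVP in the gas phase lowers the barrier, counted from the reactant at its lowest located minimum, by 4.1 kcal/mol. Low modes treated after Grimme give a barrier of 57.5 kcal/mol in free energy (low modes after Grimme, 1 atm) above the reactant at its lowest located minimum at ωB97M-V/def2-TZVP//B3LYP-D3(BJ)/def2-SVP in the gas phase. On the molar standard state, the harmonic treatment gives a barrier of 57.1 kcal/mol in free energy (harmonic, 1 M) above the reactant at its lowest located minimum at ωB97M-V/def2-TZVP//B3LYP-D3(BJ)/def2-SVP in the gas phase, and the Grimme treatment gives a barrier of 57.5 kcal/mol in free energy (low modes after Grimme, 1 M) above the reactant at its lowest located minimum at ωB97M-V/def2-TZVP//B3LYP-D3(BJ)/def2-SVP in the gas phase.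

Back in electronic energy, the count can also start from the minimum at the reactant end of the path, which gives a barrier of 60.9 kcal/mol in electronic energy above the minimum at the reactant end of the path at ωB97M-V/def2-TZVP//B3LYP-D3(BJ)/def2-SVP in the gas phase.

For the separate products, the aldehyde `CCC=O` and the ketene `CC(C)=C=O`, the calculation arrives at a reaction energy in electronic energy between the separate, relaxed molecules of the two sides at ωB97M-V/def2-TZVP//B3LYP-D3(BJ)/def2-SVP in the gas phase that comes to 35.8 kcal/mol. The blind forecast of 22.0 kcal/mol for the reaction energy in electronic energy between the separate, relaxed molecules of the two sides at ωB97M-V/def2-TZVP//B3LYP-D3(BJ)/def2-SVP in the gas phase lies 13.8 kcal/mol under the calculated value.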